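Bonds to make in `COC(=O)[c:8]1oc(=O)[cH:4][cH:3][cH:1]1.C[C:5]#[CH:6]>>COC(=O)[C@:8]12OC(=O)[C@H:4]([CH:3]=[CH:1]1)[C:5](C)=[CH:6]2`: C4-C5 and C8-C6, each joining the two molecules, and no bonded pair of atoms comes apart. As drawn, from left to right, this step is a Diels-Alder reaction of a 2-pyrone with an alkyne. On the left stand two molecules. One is the pyrone ring, with a methyl ester on C8 and one hydrogen each on C1, C3 and C4. The other is propyne, whose C5-C6 triple bond has a methyl group on C5 and a hydrogen on C6. On the right stands one bridged bicyclic lactone. C4 and C8 are its two bridgeheads, and three bridges span them: C3 with C1, C5 with C6, and the ring oxygen with the carbonyl carbon. C5-C6 drops to a double bond. C1-C8 and C4-C3, drawn double in the pyrone, each drop to a single bond. C3-C1, drawn single in the pyrone, rises to a double bond. At the reacting atoms, C8 carries the ester and no hydrogen, while C4 carries one hydrogen and the lactone carbonyl carbon. The methyl-bearing alkyne carbon C5 binds C4, and the hydrogen-bearing alkyne carbon C6 binds C8. Both bridgeheads are drawn as stereocentres in the product. The two reaction energies told here are taken between the separate, relaxed molecules of the two sides, as the product side's energy less the reactant side's; the class is one in which two molecules become one; everything here is at B3LYP-D3(BJ)/def2-SVP in the gas phase, the geometries and harmonic frequencies too; each species counts as an ideal gas at 1 atm, 298.15 K. The electronic reaction energy of this step, -33.3 kcal/mol, becomes -16.7 kcal/mol in free energy: the correction amounts to +16.6 kcal/mol. +13.9 kcal/mol is the entropy term by itself: two freely moving molecules have become one, which trades translation and rotation for vibration; the rest of the correction, +2.7 kcal/mol, is zero-point energy and thermal enthalpy. Over 22,021 computed steps of every class in which two molecules become one (up to 28 non-hydrogen atoms), around a median of +18.1 kcal/mol, four in five of the corrections lie from +16.1 kcal/mol to +19.7 kcal/mol; for a similar step of a class not counted here: add 18.1 kcal/mol to its electronic reaction energy; margin 2.0 kcal/mol. The margin is too narrow for some kinds of joining, though, whose correction is only about 15 kcal/mol. +18.1 kcal/mol is the median correction of 389 counted steps of this one class; four in five of them lie from +16.6 kcal/mol to +18.9 kcal/mol; this step lies at the lower end of that range. The class's rule gives a further step's reaction energy in free energy as its electronic reaction energy plus 18.1 kcal/mol, give or take 1.5 kcal/mol (how far that range reaches from its median); what the margin covers is the correction's spread, not the error of a reaction energy. On this step, by the count of molecules alone, -33.3 kcal/mol plus 18.1 kcal/mol gives -15.2 kcal/mol, 1.5 kcal/mol from the computed -16.7 kcal/mol: inside the count's margin of 2.0 kcal/mol. The class's rule, worked likewise: -33.3 kcal/mol plus 18.1 kcal/mol gives -15.2 kcal/mol, 1.5 kcal/mol from the computed -16.7 kcal/mol, inside the class's margin of 1.5 kcal/mol; here the two rules come equally near.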